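What sits on the reacting atoms? The drawing answers: `O=[N+]([O-])c1ccc([C@@H:8]([CH:3]=[CH2:2])[O:4][C:1](C(Cl)(Cl)Cl)=[NH:9])cc1>>O=[N+]([O-])c1ccc(/[CH:8]=[CH:3]/[CH2:2][NH:9][C:1](C(Cl)(Cl)Cl)=[O:4])cc1`. C8 carries the nitrophenyl ring, a hydrogen, O4 and the alkene carbon C3. C3 is double-bonded to the terminal carbon C2. O4 is joined to C1, which bears a trichloromethyl group and the imine nitrogen N9.

As drawn, from left to right, this step is a [3,3]-sigmatropic rearrangement of an allylic imidate to an amide (the Overman type).

What must change? As drawn, N9-C2 forms and O4-C8 breaks. C1-O4 rises to a double bond and N9-C1 drops to a single bond. C8-C3 rises to a double bond and C3-C2 drops to a single bond. At the saddle point the reacting atoms form a ring of six atoms, a chair.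

What could be guessed from the structures alone? The forecaster reasoned that the benzylic position of C8 would stabilise the positive character developing there. It thought the nitro group would counteract this only slightly. The forecaster judged that this benzylic substitution should bring the barrier under that of simple allylic systems. The forecaster reasoned that turning the imidate into an amide would release energy. It expected the conjugated trans alkene of the product to add to that drive. The step should therefore be exothermic.

Which barrier is meant, though? Barriers are counted from the reactant at its lowest located minimum; unless something else is named they are given in electronic energy, in the gas phase, at ωB97M-V/def2-TZVP//B3LYP-D3(BJ)/def2-SVP. How high is the saddle point? The calculation finds a barrier in electronic energy above the reactant at its lowest located minimum at ωB97M-V/def2-TZVP//B3LYP-D3(BJ)/def2-SVP in the gas phase that comes to 33.6 kcal/mol. The blind forecast of 25.0 kcal/mol for the barrier in electronic energy above the reactant at its lowest located minimum at ωB97M-V/def2-TZVP//B3LYP-D3(BJ)/def2-SVP in the gas phase lies 8.6 kcal/mol under the calculated value.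

Is the bare electronic number all there is to know? Counting zero-point energy, the climb stands as a barrier in electronic energy with zero-point energy above the reactant at its lowest located minimum at ωB97M-V/def2-TZVP//B3LYP-D3(BJ)/def2-SVP in the gas phase that comes to 32.5 kcal/mol. Enthalpy is the next kind to ask about, and here the computed value is a barrier in enthalpy above the reactant at its lowest located minimum at ωB97M-V/def2-TZVP//B3LYP-D3(BJ)/def2-SVP in the gas phase that comes to 32.1 kcal/mol. What of free energy? The same saddle point shows a barrier in free energy (harmonic, 1 atm) above the reactant at its lowest located minimum at ωB97M-V/def2-TZVP//B3LYP-D3(BJ)/def2-SVP in the gas phase that comes to 33.9 kcal/mol. What do the low modes do? Their treatment leaves a barrier in free energy (low modes after Grimme, 1 atm) above the reactant at its lowest located minimum at ωB97M-V/def2-TZVP//B3LYP-D3(BJ)/def2-SVP in the gas phase that comes to 33.2 kcal/mol. Going from electronic energy to free energy (low modes after Grimme, 1 atm) at B3LYP-D3(BJ)/def2-SVP in the gas phase moves the barrier, counted from the reactant at its lowest located minimum, by 0.4 kcal/mol, which counts as about the same.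

One choice remains open. The standard state of a free energy for dissolved molecules is the reference concentration at which every species is taken to stand. With that choice the harmonic treatment has a barrier in free energy (harmonic, 1 M) above the reactant at its lowest located minimum at ωB97M-V/def2-TZVP//B3LYP-D3(BJ)/def2-SVP in the gas phase that comes to 33.9 kcal/mol. The low-mode treatment has a barrier in free energy (low modes after Grimme, 1 M) above the reactant at its lowest located minimum at ωB97M-V/def2-TZVP//B3LYP-D3(BJ)/def2-SVP in the gas phase that comes to 33.2 kcal/mol.

From where is the count made? The minimum at the reactant end of the path is a starting point of its own, and from it the calculation reports a barrier in electronic energy above the minimum at the reactant end of the path at ωB97M-V/def2-TZVP//B3LYP-D3(BJ)/def2-SVP in the gas phase that comes to 33.6 kcal/mol.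

Where does the step lead? The path has a -19.4 kcal/mol reaction energy in electronic energy between the minima at the two ends of the path at ωB97M-V/def2-TZVP//B3LYP-D3(BJ)/def2-SVP in the gas phase. The two sides show a -19.4 kcal/mol reaction energy in electronic energy between the separate, relaxed molecules of the two sides at ωB97M-V/def2-TZVP//B3LYP-D3(BJ)/def2-SVP in the gas phase. The path also carries a -24.2 kcal/mol reaction energy in electronic energy between the minima at the two ends of the path at B3LYP-D3(BJ)/def2-SVP in the gas phase. The blind forecast of -18.0 kcal/mol for the reaction energy in electronic energy between the separate, relaxed molecules of the two sides at ωB97M-V/def2-TZVP//B3LYP-D3(BJ)/def2-SVP in the gas phase lies 1.4 kcal/mol over the calculated value and counts as a hit.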